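The forecaster reasoned that a methyl group was being handed from one end of a short chain to the other. The structures allow that reading directly. The reactant `C[CH-:4]/[NH+:3]=[N:2]/[CH2:7][CH3:5]` carries a formal negative charge on C4 and a formal positive charge on N3, and the chain runs from C4 through N3 and N2 to C7, which bears the methyl carbon C5. In the product `[CH2:7]=[N:2][NH:3][CH:4](C)[CH3:5]` both formal charges are gone, C5 sits on C4, and C7 is a terminal methylene carbon joined to N2. C4-C5 forms and C5-C7 breaks, and the reacting atoms make up a ring of five atoms at the transition state.

The forecaster argued that a methyl group should migrate poorly, since it could not anchor itself to both termini at once. It reasoned that the bridging carbon would therefore be only weakly attached to either side, and that the barrier should be intrinsically high on that account. The forecaster also thought that passing from a charge-separated reactant to a neutral product would release energy, and that part of this driving force should lower the barrier. Balancing the two, it expected a cost below that of a non-polar alkyl shift. For the geometry, the forecaster pictured C5 placed almost symmetrically between its two partners, with the forming bond expected to be somewhat the longer of the two. The forecaster judged that the changes in length on both sides would leave the transition state central.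

The geometry comes before the energies. In the optimised structures the breaking bond starts from C5-C7 measuring 1.53 Å at the reactant end of the path. At the saddle point the calculation has C4-C5 measuring 2.48 Å at the transition state. On this distance, the forecast of 2.20 Å for C4-C5 is 0.28 Å shorter than the calculated value. The other contact of the migrating carbon is C5-C7 measuring 2.23 Å. The forecast of 2.10 Å for C5-C7 is 0.13 Å shorter than the calculated value and counts as a hit.

How far each bond has come is a matter of bond orders; by bond order is meant the Wiberg bond order in the IAO basis, by charge the IAO charge, at B3LYP-D3(BJ)/def2-SVP. The migrating carbon keeps a C5-C7 bond order of 0.43 at the transition state and has a C4-C5 bond order of 0.35. In terms of progress, C5-C7 stands at 57% of its change in bond order, while C4-C5 stands at 33% of its change in bond order. Across both, on average the two forming and breaking bonds stand at 45% of their change in bond order. As to where the saddle point lies along the path, the blind forecast that the transition state would be central holds: this is a central transition state.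

The energies need a convention: the level is ωB97M-V/def2-TZVP//B3LYP-D3(BJ)/def2-SVP in the gas phase and the energies are given in electronic energy, unless something else is named; a barrier is counted from the minimum at the reactant end of the path. The thermochemistry of the step is a reaction energy of -25.8 kcal/mol in electronic energy between the minima at the two ends of the path at ωB97M-V/def2-TZVP//B3LYP-D3(BJ)/def2-SVP in the gas phase. For the methyl transfer itself, on the geometries optimised at B3LYP-D3(BJ)/def2-SVP, the saddle point's and those of the minima on both sides, the barrier in electronic energy above the minimum at the reactant end of the path in the gas phase comes to 64.8 kcal/mol at B3LYP-D3(BJ)/def2-SVP, 64.4 kcal/mol at M06-2X/def2-TZVP and 63.4 kcal/mol at ωB97M-V/def2-TZVP. For the height of that climb, the blind forecast of 40.0 kcal/mol for the barrier in electronic energy above the minimum at the reactant end of the path at ωB97M-V/def2-TZVP//B3LYP-D3(BJ)/def2-SVP in the gas phase lies 23.4 kcal/mol under the calculated value.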